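`C/[N+:4]([CH2-:5])=[CH:3]\C#N.CC(=O)[C:1]#[CH:2]`

Two carbon-carbon bonds have to be made here: C3-C2 forms and C5-C1 forms. No bond is cut outright. The whole change is `C/[N+:4]([CH2-:5])=[CH:3]\C#N.CC(=O)[C:1]#[CH:2]>>CC(=O)[C:1]1=[CH:2][C@H:3](C#N)[N:4](C)[CH2:5]1`.

The partners are easy to read. In `C/[N+:4]([CH2-:5])=[CH:3]\C#N` the nitrogen N4 carries a formal positive charge and a methyl group. On one side it is drawn with a double bond to C3, the carbon that holds the cyano group. On the other side it has a single bond to C5, a methylene end with a formal negative charge. The other partner, `CC(=O)[C:1]#[CH:2]`, is an alkyne. C1 bears the acetyl group and C2 is the end carbon with one hydrogen.

Joining C3 to C2 and C5 to C1 ties the three-atom unit C3, N4, C5 to the two alkyne carbons, so a ring closes. The product `CC(=O)[C:1]1=[CH:2][C@H:3](C#N)[N:4](C)[CH2:5]1` is a five-membered ring with one nitrogen in it. The triple bond C2-C1 drops to a double bond inside that ring, and the double bond C3-N4 drops to a single bond. The formal charges are gone, and C3 has become a stereocentre that still holds the cyano group.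

What is left open by the drawing? How high is the climb from the paired-up partners to the top? Where on the way does the top lie? How far apart are the bonding carbons there, and how much bonding is there between them? Do the bond changes come in one go or in separate portions?

Before any value is quoted, the conventions: the level is B3LYP-D3(BJ)/def2-SVP in the gas phase and the energies are given in electronic energy, unless something else is named; a barrier is counted from the complex of the two partners. Likewise, the bond orders are of Wiberg's kind, in the IAO basis.

Start at the reactant end and look at the two carbon-carbon gaps. In the calculation, 1% into the stretch of the path in which the bonds change, the electronic energy at B3LYP-D3(BJ)/def2-SVP in the gas phase stands at 1.7 kcal/mol above the complex of the two partners; C3-C2 is 2.79 Å long (bond order 0.07), C5-C1 is 2.93 Å long (0.04).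

Next, walk on to the top of the energy curve and look at the same two gaps again. As for the position of that top, the transition state comes at 32% of the stretch of the path in which the bonds change. At that place, 32% into the stretch of the path in which the bonds change, the electronic energy at B3LYP-D3(BJ)/def2-SVP in the gas phase stands at 4.1 kcal/mol above the complex of the two partners; C3-C2 is 2.30 Å long (bond order 0.27), C5-C1 is 2.55 Å long (0.17). In terms of bond progress, judged by how far the bond changes have come, the transition state is early.

Now the question of portions. Each new bond has a mark of its own on the path. For one of them, C3-C2 reaches half of its change at 46% of the stretch of the path in which the bonds change. For the other, C5-C1 reaches half of its change at 59% of that stretch. On the overall shape, along the path the bonds change in one stage.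

That leaves the height of the climb. The path itself has a 4.1 kcal/mol barrier in electronic energy above the complex of the two partners at B3LYP-D3(BJ)/def2-SVP in the gas phase. An energy evaluation of the same structures with a second method returns a 4.5 kcal/mol barrier in electronic energy above the complex of the two partners at ωB97M-V/def2-TZVP//B3LYP-D3(BJ)/def2-SVP in the gas phase.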